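`C[N+:6](C)([CH2:3][CH3:7])[CH-:8][c:9]1ccncc1`

Which of the bonds H7-C8, H7-C7 and C3-N6 have to be made, and which broken, in `C[N+:6](C)([CH2:3][CH3:7])[CH-:8][c:9]1ccncc1>>[CH2:7]=[CH2:3].C[N:6](C)[CH2:8][c:9]1ccncc1`?

The step drawn here, read from left to right, is an alpha',beta elimination of a free ammonium ylide over five centres, the ylide carbon taking the beta hydrogen, giving an alkene and a tertiary amine.

Let us start with the reactant, `[CH3:7][CH2:3][N+:6](C)(C)[CH-:8][c:9]1ccncc1`. Its N6 bears a formal positive charge and four carbon substituents: two methyl groups, an ethyl group made up of C3 and C7, and C8. C3 is the methylene carbon bonded to N6, and C7 is the methyl carbon at the end of the ethyl group, with H7 among its three hydrogens. C8 bears the formal negative charge and one hydrogen, besides its bonds to N6 and C9. C9 belongs to a six-membered pyridine ring, and the ring nitrogen stands para to it.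

Now the changes. H7-C8 forms, the one new bond of the step. H7-C7 breaks, and H7 passes from C7 to C8. C3-N6 breaks as well, and C7-C3 rises to a double bond. Those two carbons leave as ethene, `[CH2:7]=[CH2:3]`. The other product is `C[N:6](C)[CH2:8][c:9]1ccncc1`: N6 is neutral there and bears the two methyl groups and C8, and C8 is a methylene carbon with no formal charge, carrying the former H7 and its original hydrogen.

One level serves throughout, B3LYP-D3(BJ)/def2-SVP, and the energies are electronic; the zero of every barrier is the reactant at its lowest located minimum; every structure stays as optimised in the gas phase; a solvent model changes the energy alone.

For this step a barrier of 21.3 kcal/mol in a conductor-like polarizable continuum model of acetonitrile stands beside one of 22.9 kcal/mol in the SMD (solvation model based on density) continuum model of acetonitrile: the change of model shifts the barrier by +1.6 kcal/mol.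

Looking at all 35 counted steps of this class, eight of ten shifts lie from +1.0 kcal/mol to +1.7 kcal/mol, around a median of +1.5 kcal/mol; this step belongs to those counted and lies within that span.

When a further step of the class is taken up, to get the barrier in the SMD model of acetonitrile, add 1.5 kcal/mol to the one in the conductor-like model of acetonitrile, the margin being 0.5 kcal/mol, the farthest that the span runs from its median; what the margin covers is the shift's spread among the counted steps, not a model's error.

Carried out on this step, the rule gives 21.3 kcal/mol plus 1.5 kcal/mol, that is 22.8 kcal/mol; computed in the SMD model of acetonitrile, the barrier is 22.9 kcal/mol, so that 0.1 kcal/mol lies between the two, inside the margin; had nothing been added, 1.6 kcal/mol would lie between the two. On the same geometries the more reliable ωB97M-V/def2-TZVP puts this step's gas-phase barrier 9.7 kcal/mol higher than B3LYP-D3(BJ)/def2-SVP does.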